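The problem: `C[C:8](=O)/[C:9](C)=[CH:5]/C>>C[CH:8]=O.C[C:5]#[C:9]C` shows one molecule, `C/[CH:5]=[C:9](\C)[C:8](C)=O`, giving two, `C[CH:8]=O` and `C[C:5]#[C:9]C`. How high is the barrier, and how long are C8-H5, C5-H5 and C8-C9 at the transition state? The convention for the answer is this: unless something else is named, an energy here is an electronic energy at B3LYP-D3/TZVP in the gas phase, and a barrier is counted from the reactant as the data set optimised it on its own. The energies are the RGD1 data set's own, at B3LYP-D3/TZVP; the set assigned the saddle point to this reaction with a trained classifier and reports no path followed from it at a DFT level; bond orders and charges are ours, at B3LYP-D3(BJ)/def2-SVP on the data set's geometries.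

Which bonds change? In the reactant, C8 is the carbonyl carbon. It is bonded to C9, which carries a methyl group and is double-bonded to C5. C5 carries a methyl group and H5. In the products, the former H5 sits on C8, and C5 and C9 are joined by a triple bond. So C8-H5 forms, C5-H5 breaks and C8-C9 breaks.

What kind of transition state is this? H5, C5, C9 and C8 are the reacting atoms, and they make a ring of four atoms at the saddle point.

How high should the barrier be? The forecaster reasoned that a hydrogen shift in a ring of four atoms has poor orbital overlap for the migrating hydrogen. It reasoned that the two bonds given up are strong ones. The forecaster thought that the triple bond and the new bond from C8 to hydrogen would pay energy back only beyond the saddle point. It expected the methyl groups and the carbonyl oxygen to help without altering this view, so it guessed a barrier above what pericyclic reactions usually show.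

For this case the calculation gives a 91.8 kcal/mol barrier in electronic energy at B3LYP-D3/TZVP in the gas phase (above the reactant as the data set optimised it on its own). On the height, the blind forecast of 75.0 kcal/mol for the barrier in electronic energy at B3LYP-D3/TZVP in the gas phase (above the reactant as the data set optimised it on its own) came out 16.8 kcal/mol too low.

What do the two sides say about each other? The calculation gives a reaction energy of 39.1 kcal/mol in electronic energy at B3LYP-D3/TZVP in the gas phase (between the molecules of the two sides, each as the data set optimised it on its own). For the way back it gives a reverse barrier of 52.7 kcal/mol in electronic energy at B3LYP-D3/TZVP in the gas phase (above the separate products, each as the data set optimised it on its own).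

Where do the atoms stand at the saddle point? The forecaster expected the bond from C8 to C9 to be strongly stretched there. It pictured H5 between its two carbons, and it guessed that H5 would still be closer to the carbon it leaves than to C8.

The calculated saddle point shows lengths of 1.25 Å for C8-H5 and 1.70 Å for C5-H5 and 1.66 Å for C8-C9 at the transition state. On the two bonds to hydrogen, C8-H5 at the transition state, 1.25 Å, is shorter than C5-H5, 1.70 Å. The guess that H5 would still be closer to the carbon it leaves did not hold. On the new bond, the blind forecast of 1.45 Å for C8-H5 at the transition state came out 0.20 Å too long. On the carbon-carbon bond, the forecast of 2.05 Å for C8-C9 came out 0.39 Å too long.

How far has each bond come? A word on the measure is needed: the charges are IAO charges and the bond orders are of Wiberg's kind, in the IAO basis, at B3LYP-D3(BJ)/def2-SVP on the data set's geometries. On the two bonds that break, the bond order of C5-H5 at the transition state, 0.21, is smaller than that of C8-C9, 0.68. In shares of the change, C5-H5 stands at 78% of its change in bond order at the transition state, and C8-C9 stands at 30% of its change in bond order. For the bond that forms, C8-H5 stands at 69% of its change in bond order. Setting that bond beside the carbon-carbon bond, at the transition state, C8-H5 is further along than C8-C9. The bond between C9 and C5 has a bond order of 2.03 for C9-C5 at the transition state.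

Where does the saddle point lie overall? On average, the three forming and breaking bonds have made 59% of their change in bond order on average, and the saddle point is central.

The answer: a barrier of 91.8 kcal/mol in electronic energy at B3LYP-D3/TZVP in the gas phase (above the reactant as the data set optimised it on its own); C8-H5 at 1.25 Å and C5-H5 at 1.70 Å and C8-C9 at 1.66 Å at the transition state.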